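Look at the reacting atoms in `N#C[C:7]1=[C:6](F)[C@@H:3]2O[C@H:8]1[CH:9]=[CH:2]2>>N#C[C:7]#[C:6]F.o1[cH:3][cH:2][cH:9][cH:8]1`: a cyano group sits on C7, a fluorine sits on C6, and one oxygen links C3 to C8, each of which also bears one hydrogen. The step drawn here, read from left to right, is a retro-Diels-Alder loss of an alkyne from a 7-oxanorbornadiene to a furan. What do you have on the left? One bicyclic molecule, `N#C[C:7]1=[C:6](F)[C@H:3]2[CH:2]=[CH:9][C@@H:8]1O2`, with three bridges between C3 and C8: the oxygen, the pair C2 and C9 with a hydrogen on each, and the pair C6 and C7. Each of those two carbon pairs is joined by a double bond. And on the right? Two separate molecules, the alkyne `N#C[C:7]#[C:6]F` and the furan `[cH:9]1[cH:2][cH:3]o[cH:8]1`. The alkyne is an open chain with the fluorine at one end and the cyano group at the other. The furan is a five-membered ring with one oxygen. Which bonds are gone? C3-C6 breaks, and C8-C7 breaks. Which bonds are new? No pair of atoms that stands apart on the left is bonded on the right. C7-C6 rises to a triple bond. Write the furan with alternating bonds, and C3-C2 and C9-C8 rise to double bonds, while C2-C9 drops to a single bond. A reaction energy is the difference between the separate, relaxed molecules of the two sides; only the level of the energy changes: the geometries are those of B3LYP-D3(BJ)/def2-SVP; electronic energies in the gas phase are used throughout. The reaction energy of this step is 25.0 kcal/mol at M06-2X/def2-TZVP, 30.7 kcal/mol at ωB97M-V/def2-TZVP; the shift is +5.7 kcal/mol. Among the 242 steps counted for this class, the shift has a median of +4.5 kcal/mol, eight of ten from +3.7 kcal/mol to +5.5 kcal/mol; this step is among those counted and lies over that span. On a further step of the class, its reaction energy at M06-2X/def2-TZVP plus 4.5 kcal/mol stands for the one at ωB97M-V/def2-TZVP, with a margin of 1.0 kcal/mol (how far the span above reaches from its median); it is the shift's spread that the margin measures: how near either level comes to the true value is another matter. Worked on this step, 25.0 kcal/mol plus 4.5 kcal/mol makes 29.5 kcal/mol; the value computed at ωB97M-V/def2-TZVP is 30.7 kcal/mol; the difference, 1.2 kcal/mol, is outside the margin.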